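In `C[C:9]#[C:5]C.CC[S:7][OH:4]>>CC[S@@:7](/[C:5](C)=[CH:9]/C)=[O:4]`, C9-H4 and C5-S7 have to form and O4-H4 has to break, and the triple bond C9-C5 drops to a double bond while the single bond O4-S7 rises to a double bond. The step drawn here, read from left to right, is a syn addition of a sulfenic acid to an alkyne over five centres, giving the vinyl sulfoxide. Partner A is `C[C:9]#[C:5]C`, which bears C5 and C9, and partner B is `CC[S:7][OH:4]`, which bears O4, H4 and S7. Each of C5 and C9 carries a methyl group, and S7 carries an ethyl group. H4 has to travel from O4 to C9, S7 has to bond to C5, and O4 remains on S7. Three questions are open: what does the transition state look like, which partner gives up electrons, and how high is the barrier?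

Throughout, by bond order is meant the Wiberg bond order in the IAO basis, by charge the IAO charge, at B3LYP-D3(BJ)/def2-SVP. How long are the reacting bonds at the transition state, and how far has each come? The optimised structure has C9-H4 at 1.42 Å and C5-S7 at 2.39 Å and O4-H4 at 1.19 Å at the transition state. The ends of the path frame these values with an O4-H4 distance of 0.98 Å at the reactant end of the path, a C9-H4 distance of 1.10 Å at the product end of the path and a C5-S7 distance of 1.83 Å. In bond order, the bond order of C9-H4 at the transition state, 0.38, and that of C5-S7, 0.37, are about the same. The two alkyne carbons keep C9-C5 with a bond order of 2.28 at the transition state. The three forming and breaking bonds have made 42% of their change in bond order on average, and the transition state is central. Does H4 leave O4 and reach C9 as two separate events? Along the path O4-H4 and C9-H4 change together, and at the transition state, O4-H4 and C9-H4 are about equally far along. The path runs in one stage.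

Which way does charge move? Partner B has given up 0.12 e of charge at the transition state, and partner A has taken up 0.12 e of charge at the transition state. On the orbital side, the gap from the HOMO of partner B to the LUMO of partner A at B3LYP-D3(BJ)/def2-SVP, 7.6 eV, is larger than the gap from the HOMO of partner A to the LUMO of partner B at B3LYP-D3(BJ)/def2-SVP, 6.7 eV.

The question of energy comes next. Unless something else is named, an energy here is an electronic energy at ωB97M-V/def2-TZVP on geometries from B3LYP-D3(BJ)/def2-SVP in the gas phase and a barrier is counted from the separated molecules. What does it cost to bend each partner into its shape at the saddle point? In the calculation, the electronic distortion energy of partner B at B3LYP-D3(BJ)/def2-SVP in the gas phase, 22.2 kcal/mol, is larger than that of partner A, 20.4 kcal/mol. Computed for the same structure is an electronic interaction energy of -31.3 kcal/mol between the two distorted partners at the transition state at B3LYP-D3(BJ)/def2-SVP in the gas phase. How high, then, is the step? The calculation gives a barrier of 17.1 kcal/mol at ωB97M-V/def2-TZVP//B3LYP-D3(BJ)/def2-SVP in the gas phase, in electronic energy, above the separated molecules. Where does the step end? The vinyl sulfoxide lies at a reaction energy of -27.6 kcal/mol at ωB97M-V/def2-TZVP//B3LYP-D3(BJ)/def2-SVP in the gas phase, in electronic energy, between the separate, relaxed molecules of the two sides.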